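At the reactant end of the path, before any bond has started to change, there are two separate molecules. The whole change is written `[CH:8]#[N+:5][S-:1].COC(=O)[C:2]#[C:6]C(F)(F)F>>COC(=O)[c:2]1[s:1][n:5][cH:8][c:6]1C(F)(F)F`.

The step drawn here, read from left to right, is a 1,3-dipolar cycloaddition of a nitrile sulfide to an alkyne.

What is the nitrile sulfide as drawn? It is a chain of three heavy atoms, C8, N5 and S1, with N5 in the middle. C8 bears one hydrogen and is joined to N5 by a triple bond. N5 carries the formal positive charge. S1 stands at the end of the chain, joined to N5 by a single bond, and carries the formal negative charge.

What is the alkyne as drawn? Its centre is the triple bond C2-C6. C2 bears a methyl ester group, attached through the carbonyl carbon. C6 bears a trifluoromethyl group. Neither alkyne carbon carries a hydrogen, so the two ends of the triple bond differ in the group that each one bears.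

Which atoms meet? The two ends of the chain go to the two ends of the alkyne. The new bond C8-C6 forms between the carbon that bears the hydrogen and the carbon that bears the trifluoromethyl group. The new bond S1-C2 forms between the sulfur and the carbon that bears the ester group. Two bonds form, and no bond breaks.

What becomes of the two triple bonds? C8-N5 is a triple bond in the nitrile sulfide and a ring bond in the product. C6-C2 is a triple bond in the alkyne and a ring bond in the product. The bond between sulfur and nitrogen stays in place and also becomes part of the ring.

What stands at the product end? The chain and the alkyne have closed into one five-membered ring, which runs S1, N5, C8, C6, C2 and back to S1. The formal charges of the chain are gone from the drawing. C2 bears the methyl ester group and has S1 and C6 as its ring neighbours. C6 bears the trifluoromethyl group and has C2 and C8 as its ring neighbours. C8 keeps its hydrogen.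

A bond's progress is the share made of its change in Wiberg bond order from end to end of the path; the energies, electronic, in the gas phase, at B3LYP-D3(BJ)/def2-SVP, count from the complex of the two partners. This step's barrier is 8.4 kcal/mol and its reaction energy -85.5 kcal/mol. The saddle point has C8-C6 at 2.53 Å (bond order 0.14) and S1-C2 at 2.65 Å (bond order 0.20). There the two forming bonds have come 14% of their way on the mean; in its class, 205 steps computed alike, the median is 18% and eight of ten lie between 16% and 20%: this step lies under the lower end of that span. Up to a reaction energy of -75.4 kcal/mol, their median, these steps make up the more downhill half, with saddle points at a median of 17%; the other half at 19%: in this class the bonds have come less far at the saddle points of the more downhill steps; this step is of the more downhill half. Three classes, computed alike and ordered by their median reaction energies, each with that median and, behind it, the median of how far the bonds have come at its saddle points: this step's class, 205 steps: -75.4 kcal/mol, 18%; a 1,3-dipolar cycloaddition of a diazo compound to an alkene, 657 steps: -23.3 kcal/mol, 34%; a [2+2] cycloreversion of a beta-lactone to a ketene and a carbonyl compound, 143 steps: +25.4 kcal/mol, 62%. On a next step of this step's class allow for 2 points to either side of the class's median: eight of ten or more of its steps lie within that; less far the more downhill that next step is. At the more reliable ωB97M-V/def2-TZVP the median reaction energy for this step's class would be about -83 kcal/mol in place of -75.4 kcal/mol. At ωB97M-V/def2-TZVP the median reaction energy for the 1,3-dipolar cycloaddition of a diazo compound to an alkene would be about -31 kcal/mol in place of -23.3 kcal/mol.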